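`C[Si](C)(C)[N:9]=[N+:7]=[N-:6].N#C[C:2](C#N)=[CH2:8]>>C[Si](C)(C)[N:9]1[N:7]=[N:6][CH2:8][C:2]1(C#N)C#N`

`CC[N:9]=[N+:7]=[N-:6].N#C[C:2](C#N)=[CH2:8]>>CC[N:9]1[N:7]=[N:6][CH2:8][C:2]1(C#N)C#N`

The pair shown is made of two reactions of a single class: each time, from left to right as drawn, a 1,3-dipolar cycloaddition of an azide to an alkene.

Same in both: the alkene on the left-hand side, with C2 carrying two cyano groups and C8 as its methylene end, and the azide chain N9, N7, N6 beside it. The trimethylsilyl member and the ethyl member each start from two separate molecules, azide plus alkene, and each ends as one molecule with a ring of five atoms, running N9, N7, N6, C8, C2 and closing back on N9.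

What the right-hand side has and the left-hand side lacks: two new bonds, N9-C2 and N6-C8. Nothing drawn as a bond on the left is gone outright on the right. N9-N7 drops to a single bond, and so does C2-C8. The azide's formal charges, positive on N7 and negative on N6, are absent from the drawn ring.

The one changed group is the one on N9: trimethylsilyl in the trimethylsilyl member, attached through silicon; ethyl in the ethyl member, attached through its methylene carbon. On the left-hand side it stands on the azide's end atom N9. On the right-hand side it stands on ring atom N9, which now also holds the new bond to C2. So on both sides the group is directly on an atom whose bonds change.

Gas phase and electronic energy are common to the four reaction energies; reaction energies are ranked with their signs, the more negative being the lower, and not ranked at 1.0 kcal/mol or less apart; both reaction energies are defined alike: the difference between the separate, relaxed molecules of the two sides, with the left-hand side subtracted; the four numbers rest on the structures optimised at B3LYP-D3(BJ)/def2-SVP.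

At B3LYP-D3(BJ)/def2-SVP, -15.4 kcal/mol is computed as the reaction energy of the trimethylsilyl member, -19.7 kcal/mol as that of the ethyl member, so that the ethyl member lies 4.3 kcal/mol lower.

The trimethylsilyl member has a reaction energy of -18.8 kcal/mol at ωB97M-V/def2-TZVP, the ethyl member one of -24.1 kcal/mol, so that the ethyl member lies 5.3 kcal/mol lower.

On paper, the ethyl member's reaction forwards and the trimethylsilyl member's backwards add up to an exchange, whose energy is the ethyl member's reaction energy less the trimethylsilyl member's.

As the level changes, the trimethylsilyl member's reaction energy shifts by -3.4 kcal/mol, the ethyl member's by -4.4 kcal/mol: the difference goes from -4.3 kcal/mol to -5.3 kcal/mol, a change of 1.0 kcal/mol.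

From 758 reactions of this class 837 pairs were formed and counted: signs aside, the median is 2.8 kcal/mol for a reaction energy's shift and 0.4 kcal/mol for a difference's change, and 1.0 kcal/mol bounds the change in eight pairs out of ten; a lower member can be named at B3LYP-D3(BJ)/def2-SVP in 574 pairs: at ωB97M-V/def2-TZVP the same member is lower in 482, the other in 3, and the call is too close in 89; this pair was itself counted for the class.

On a further pair from this class, no correction is applied: the difference at B3LYP-D3(BJ)/def2-SVP is taken over at ωB97M-V/def2-TZVP, and eight times out of ten that misses by 1.0 kcal/mol or less; the lower member stays the lower in 482 of 574 pairs that can be ranked; one reaction energy alone shifts by 2.8 kcal/mol in the median, at least double the 0.4 kcal/mol of a difference; what is measured is the change of level, not the error of either level.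

Carried over unchanged, this pair's difference would be off by 1.0 kcal/mol, within the 1.0 kcal/mol allowed; at B3LYP-D3(BJ)/def2-SVP as at ωB97M-V/def2-TZVP, the lower reaction energy belongs to the ethyl member.

How often such an estimate holds was counted on some computed cases of the class; for further cases it may hold less often.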